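The 2-furyl member: `O=c1o[cH:8][c:3](C(F)(F)F)[cH:9][cH:5]1.c1coc([C:6]#[CH:4])c1>>O=C1O[C@H:8]2[C:3](C(F)(F)F)=[CH:9][C@@H:5]1[CH:4]=[C:6]2c1ccco1`

The hydrogen member: `O=c1o[cH:8][c:3](C(F)(F)F)[cH:9][cH:5]1.[CH:4]#[CH:6]>>O=C1O[C@@H:8]2[C:3](C(F)(F)F)=[CH:9][C@H:5]1[CH:4]=[CH:6]2`

Read from left to right, both reactions drawn here are of one class: each is a Diels-Alder reaction of a 2-pyrone with an alkyne.

Same in both: the pyrone ring, with a ring oxygen bonded to a lactone carbonyl carbon. Labels: C8 is the ring carbon bonded to the ring oxygen, C5 the ring carbon bonded to the carbonyl carbon, and the chain between them runs C8, C3, C9, C5. The trifluoromethyl group sits on C3; C8, C9 and C5 each carry a hydrogen. The alkyne carbons are C4 and C6, and C4 carries a hydrogen in each reaction.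

Two bonds form: C5-C4 and C8-C6. No bond breaks. Within the pyrone, C5-C9 drops to a single bond, C3-C8 drops to a single bond, and C9-C3 rises to a double bond. C4-C6 goes from a triple bond to a double bond.

The one change is the group on C6. In the 2-furyl member, C6 is bonded to the furan ring, through the ring carbon next to the furan oxygen. In the hydrogen member the alkyne is acetylene and C6 carries a hydrogen. Either way the group sits directly on a reacting atom: C6 is one end of the new bond C8-C6.

Each product is a bicyclic lactone with bridgeheads C5 and C8, linked by three two-atom bridges: the carbonyl carbon with the ring oxygen, C3 with C9, and C4 with C6.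

The kind of energy and the level stay the same throughout: electronic energy, at B3LYP-D3(BJ)/def2-SVP; both members' barriers are counted from the separated molecules; no structure is optimised anew in the solvent model: the geometries are the gas-phase ones; two barriers that lie 1.0 kcal/mol or less apart count as too close to call.

The 2-furyl member comes to a barrier of 15.9 kcal/mol in the gas phase, the hydrogen member to one of 18.4 kcal/mol; the 2-furyl member's is the lower by 2.5 kcal/mol.

For the 2-furyl member the barrier in a conductor-like polarizable continuum model of acetonitrile is 17.5 kcal/mol, for the hydrogen member it is 19.1 kcal/mol; the 2-furyl member's is the lower by 1.6 kcal/mol.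

From the gas phase to the conductor-like model of acetonitrile the 2-furyl member's barrier moves by +1.6 kcal/mol and the hydrogen member's by +0.7 kcal/mol; with its sign, as the hydrogen member's barrier less the 2-furyl member's, the gap reads +2.5 kcal/mol and then +1.6 kcal/mol: a move of 0.9 kcal/mol.

For the 533 pairs counted in this class, which 315 reactions make up, barriers move by 1.2 kcal/mol in the median, gaps by 0.5 kcal/mol, each taken without its sign; in eight of ten pairs the gap moves by 0.9 kcal/mol at most; where the gap is called in the gas phase, in 344 pairs, the order holds in the conductor-like model of acetonitrile in 308, turns in none and is too close to call in 36; this pair is among those counted.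

If a further pair of this class is in question, the gap in the gas phase stands for the gap in the conductor-like model of acetonitrile, give or take 0.9 kcal/mol in eight cases of ten; against a gap's 0.5 kcal/mol, a barrier's own median move is 1.2 kcal/mol: twice as much or more; the 0.9 kcal/mol comes from the spread of the gaps' moves and says nothing of the error of the continuum model.

This pair's gap moves by 0.9 kcal/mol, within the allowance of 0.9 kcal/mol; the pair's order holds: the 2-furyl member has the lower barrier in the gas phase and in the conductor-like model of acetonitrile.

How often such an estimate holds was counted on some computed cases of the class; for further cases it may hold less often.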